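Across `CO[C:3]1=[CH:8][C:2](=O)[C@H:6]1c1ccco1>>CO/[C:3]([CH:8]=[C:2]=O)=[CH:6]/c1ccco1`, the bond that has to break is C2-C6, and no pair of atoms apart on the left is joined by a new bond on the right. As drawn, from left to right, this step is an electrocyclic ring opening of a cyclobutenone to a vinylketene.

The reactant, `CO[C:3]1=[CH:8][C:2](=O)[C@H:6]1c1ccco1`, is a four-membered carbocycle holding a ketone carbonyl and one ring double bond. The product, `CO/[C:3]([CH:8]=[C:2]=O)=[CH:6]/c1ccco1`, is an open chain in which a ketene unit is joined to a substituted alkene. Once C2-C6 is lost, C2 and C6 stand at the two ends of a carbon chain that runs through C8 and C3. C8-C3, the ring double bond on the left, drops to a single bond. C3-C6 rises to a double bond, and C2-C8 rises to a double bond as well. C2 is a ketone carbon on the left and the central carbon of the ketene on the right, doubly bonded to C8 and to its oxygen. The methoxy group sits on C3, and C8 carries a hydrogen. C6 bears a hydrogen and a furyl group, attached through the furan carbon next to the furan oxygen. C6 is a stereocentre on the left and an alkene carbon on the right, and C3-C6 is drawn with the methoxy and furyl groups on opposite sides.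

Both reaction energies are taken between the minima at the two ends of the path, the reactant side's energy being taken off the product side's; geometries, harmonic frequencies and energies are all computed at B3LYP-D3(BJ)/def2-SVP in the gas phase; throughout this class one molecule becomes another; free energies are for ideal gases at 298.15 K, each species at 1 atm. This step's reaction energy: 0.5 kcal/mol in electronic energy, -1.7 kcal/mol in free energy; the correction is -2.2 kcal/mol. -1.3 kcal/mol is the entropy term by itself: with the count of molecules unchanged, translation carries over and rotation nearly so; beside the entropy term stands -0.9 kcal/mol of zero-point energy and thermal enthalpy. Over all 550 computed steps in which one molecule becomes another, whatever their class, none larger than 23 non-hydrogen atoms, the corrections centre on a median of +0.7 kcal/mol, with four in five between -1.8 kcal/mol and +3.6 kcal/mol; so a step of no known class is estimated by its electronic reaction energy plus 0.7 kcal/mol, with 2.9 kcal/mol as the margin. The 127 steps counted for this class have their median correction at -1.6 kcal/mol, and four in five of the corrections lie between -2.4 kcal/mol and -0.8 kcal/mol; this step lies inside that range. For a further step of the class: take 1.6 kcal/mol off its electronic reaction energy to obtain the one in free energy; margin 0.8 kcal/mol, as far as that range reaches from the median; both margins are on the correction between the two kinds of energy, neither on the level's own error. The coarser rule, worked on this step, gives 1.2 kcal/mol where the calculation has -1.7 kcal/mol: 2.9 kcal/mol apart, inside the coarser rule's margin of 2.9 kcal/mol. With the class's median instead, 0.5 kcal/mol less 1.6 kcal/mol makes -1.1 kcal/mol, 0.6 kcal/mol away from the computed -1.7 kcal/mol, inside the class's margin of 0.8 kcal/mol; of the two the class's rule lands nearer. On the same geometries the more reliable ωB97M-V/def2-TZVP gives this step an electronic reaction energy of +5.6 kcal/mol. In free energy that makes +3.4 kcal/mol, so the path ends above its start, not below.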